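Start with what is drawn. The reactant `[H]/N=[C:2](\C)[N+:8](=[CH2:9])/[CH:3]=[CH:4]\[CH2-:5]` carries a positive nitrogen, N8, with three carbon neighbours. One is C2, the carbon of an imine group that also holds a methyl group and whose nitrogen bears a hydrogen. The second is the methylene C9, drawn with a double bond to N8. The third is C3, the start of a three-carbon chain that runs through C4 to C5, a terminal methylene carbon with a formal negative charge. The double bond between C3 and C4 is drawn cis, which puts N8 and C5 on the same side of it.

The product `[H]/N=[C:2](\C)[CH2:5]/[CH:4]=[CH:3]\[N:8]=[CH2:9]` has the same atoms, with the imine carbon in a new place. C2 now sits on C5, and N8 is a neutral nitrogen that keeps only C3 and C9. Two changes can be read from the drawings: C5-C2 forms and C2-N8 breaks. The atoms C2, N8, C3, C4 and C5 make up a ring of five at the transition state, so the imine group moves from one end of the chain to the other.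

That leaves several open questions. How high is the climb? Where on the path does the top lie? Do the two bonds change together, or one after the other?

A word on conventions is needed for what comes next: barriers are counted from the minimum at the reactant end of the path; unless something else is named they are given in electronic energy, in the gas phase, at B3LYP-D3(BJ)/def2-SVP. Also, charges are IAO charges and bond orders are Wiberg bond orders in the IAO basis.

The place to look at on the way up is the gap between C5 and C2, along with the bond that still holds C2 to the nitrogen. The calculation finds that at 24% of the stretch of the path in which the bonds change the electronic energy at B3LYP-D3(BJ)/def2-SVP in the gas phase is 15.5 kcal/mol above the minimum at the reactant end of the path, with C5-C2 at 2.09 Å (bond order 0.37), C2-N8 at 1.55 Å (0.81).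

Where is the top from here? According to the calculation, the transition state lies at 30% of the stretch of the path in which the bonds change. The climb itself comes out as a 15.9 kcal/mol barrier in electronic energy above the minimum at the reactant end of the path at B3LYP-D3(BJ)/def2-SVP in the gas phase. A single-point energy on the same geometries gives a 13.9 kcal/mol barrier in electronic energy above the minimum at the reactant end of the path at ωB97M-V/def2-TZVP//B3LYP-D3(BJ)/def2-SVP in the gas phase.

Past the top, the thing to watch is the old link of C2 to the nitrogen, and what the new carbon-carbon contact has become by then. The calculation finds that at 75% of the stretch of the path in which the bonds change the electronic energy at B3LYP-D3(BJ)/def2-SVP in the gas phase is -5.1 kcal/mol above the minimum at the reactant end of the path, with C5-C2 at 1.56 Å (bond order 0.95), C2-N8 at 2.00 Å (0.23).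

That leaves the question of sequence, and the calculation shows that along the path C2-N8 lags behind C5-C2.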